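The bonds to be made in `COC(=O)[C:2]#[N+:9][S-:5].C[CH:4]=[O:1]>>COC(=O)[C:2]1=[N:9][S:5][C@H:4](C)[O:1]1` are C2-O1 and S5-C4. Nothing on that drawing breaks outright. O1-C4, the double bond of the aldehyde, drops to a single bond, and C2-N9, drawn triple on the left, is drawn double on the right. On the left N9 carries a formal plus charge and S5 a formal minus charge; on the right both charges are gone. C2 holds the ester group and C4 holds the methyl group, and both groups stay where they are. The product `COC(=O)C1=NS[C@H](C)O1` is a ring of five atoms. As drawn, from left to right, this step is a 1,3-dipolar cycloaddition of a nitrile sulfide to a carbonyl group.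

Reading this as someone who has to make the compound, I want two things from the calculation. How high is the climb from the two separated molecules to the saddle point? And when that barrier gets quoted as one number, how much does the number depend on the level used?

Unless the sentence names something else, read every energy as electronic energy at ωB97M-V/def2-TZVP on geometries from B3LYP-D3(BJ)/def2-SVP in the gas phase and every barrier as measured from the separated molecules. For this pair of molecules the calculation gives a 6.1 kcal/mol barrier at ωB97M-V/def2-TZVP//B3LYP-D3(BJ)/def2-SVP in the gas phase, in electronic energy, above the separated molecules.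

That is one figure for this saddle point, and others stand beside it. The barrier in electronic energy above the separated molecules in the gas phase, always with the saddle point and the minima on both sides as optimised at B3LYP-D3(BJ)/def2-SVP, comes to 4.0 kcal/mol at B3LYP-D3(BJ)/def2-SVP, 6.5 kcal/mol at B3LYP-D3(BJ)/def2-TZVP, 7.4 kcal/mol at M06-2X/6-311+G(d,p), 8.0 kcal/mol at M06-2X/def2-TZVP and 6.1 kcal/mol at ωB97M-V/def2-TZVP. Each of these can be held against the level that supplied the geometries. Set against B3LYP-D3(BJ)/def2-SVP, B3LYP-D3(BJ)/def2-TZVP//B3LYP-D3(BJ)/def2-SVP raises the barrier, counted from the separated molecules, by 2.5 kcal/mol; both barriers are in electronic energy in the gas phase. For the next one, set against B3LYP-D3(BJ)/def2-SVP, M06-2X/6-311+G(d,p)//B3LYP-D3(BJ)/def2-SVP raises the barrier, counted from the separated molecules, by 3.4 kcal/mol; both barriers are in electronic energy in the gas phase. And for the third, set against B3LYP-D3(BJ)/def2-SVP, M06-2X/def2-TZVP//B3LYP-D3(BJ)/def2-SVP raises the barrier, counted from the separated molecules, by 4.0 kcal/mol; both barriers are in electronic energy in the gas phase.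

Where does the step lead once the ring has closed? The ring closure has a reaction energy of -24.8 kcal/mol at B3LYP-D3(BJ)/def2-SVP in the gas phase, in electronic energy, between the minima at the two ends of the path. This step has a reaction energy of -35.9 kcal/mol at ωB97M-V/def2-TZVP//B3LYP-D3(BJ)/def2-SVP in the gas phase, in electronic energy, between the minima at the two ends of the path.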